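A: We start at the reactant end of the path, with this reaction in view: `C[Si](C)(C)C/[C:9](=[CH:8]/[C:5](C)=[O:1])[CH3:4]>>C[Si](C)(C)C[C:9](/[CH:8]=[C:5](/C)[OH:1])=[CH2:4]`. On the left, C9 carries three groups: the methyl carbon C4, a trimethylsilylmethyl group, and C8, which it holds by a double bond. C8 is joined to C5, and C5 holds a methyl group and, by a double bond, the carbonyl oxygen O1.

B: And on the right?

A: The former H4 sits on O1, and C4 is a methylene end joined to C9 by a double bond. C8 and C5 are joined by a double bond as well. The silicon and its three methyl groups are drawn alike on both sides.

B: Which bonds does the drawing change, then?

A: H4-C4 breaks and H4-O1 forms. C4-C9 rises to a double bond and C8-C5 rises to a double bond. C9-C8 drops to a single bond and C5-O1 drops to a single bond.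

B: What do we call that step?

A: The step drawn here, read from left to right, is a [1,5] sigmatropic shift of hydrogen from a methyl group, cis to the carbonyl group, to the oxygen of an enone or enal, giving a dienol.

B: On what footing do the numbers stand?

A: Here energies are given in electronic energy at B3LYP-D3(BJ)/def2-SVP in the gas phase and a barrier is counted from the minimum at the reactant end of the path, unless something else is named. Also, the bond orders are of Wiberg's kind, in the IAO basis. The path has a single stage.

B: Follow H4 along the path. Where does it stand between C4 and O1 on the climb?

A: At 27% of the stretch of the path in which the bonds change, the electronic energy at B3LYP-D3(BJ)/def2-SVP in the gas phase is 17.5 kcal/mol above the minimum at the reactant end of the path, with H4-O1 at 1.55 Å (bond order 0.14), H4-C4 at 1.14 Å (0.76).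

B: And how high is the top of the climb?

A: The calculation gives a barrier of 26.3 kcal/mol at B3LYP-D3(BJ)/def2-SVP in the gas phase, in electronic energy, above the minimum at the reactant end of the path. Beside it stands a barrier of 29.0 kcal/mol at ωB97M-V/def2-TZVP//B3LYP-D3(BJ)/def2-SVP in the gas phase, in electronic energy, above the minimum at the reactant end of the path.

B: Where does the transition state lie?

A: Early or late is judged here by the bond orders: on average the two forming and breaking bonds have come 54% of their way at the transition state (early under 40%, late over 60%), which makes it central; the place on the way, in per cent of the stretch, is a second measure.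

B: Take the descent towards the right side. Where do H4-O1 and H4-C4 stand there?

A: At 98% of the stretch of the path in which the bonds change, the electronic energy at B3LYP-D3(BJ)/def2-SVP in the gas phase is 14.7 kcal/mol above the minimum at the reactant end of the path, with H4-O1 at 0.98 Å (bond order 0.76), H4-C4 at 1.89 Å (0.08). The path goes on beyond the point at 98% of that stretch: the energy there is still 3.5 kcal/mol above the minimum at the product end of the path. The step carries a reaction energy of 11.2 kcal/mol at B3LYP-D3(BJ)/def2-SVP in the gas phase, in electronic energy, between the minima at the two ends of the path.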